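Notes to self, `O=c1o[cH:1][cH:7][cH:8][cH:4]1.C1CC1[C:6]#[CH:5]>>O=C1O[C@@H:1]2[CH:7]=[CH:8][C@H:4]1[C:6](C1CC1)=[CH:5]2`: two bonds to make, C4-C6 and C1-C5. The step drawn here, read from left to right, is a Diels-Alder reaction of a 2-pyrone with an alkyne.

Left side first. The pyrone is a six-membered ring of five carbons and one oxygen, and the carbonyl carbon stands between the ring oxygen and C4. The ring runs on from C4 through C8 and C7 to C1, which closes back onto the ring oxygen. C1 and C4 each carry one hydrogen. The alkyne has a hydrogen on C5 and a cyclopropyl group on C6.

The right side is one molecule. C4-C6 is a new bond from the carbon beside the carbonyl to the alkyne carbon with the cyclopropyl group. C1-C5 is a new bond from the carbon on the ring oxygen to the alkyne carbon with the hydrogen. No atom leaves its partner anywhere in the drawing; the other changes are in bond order. C7-C1 drops to a single bond, and C4-C8 drops to a single bond. C8-C7 rises to a double bond. C6-C5, triple on the left, is double on the right. Three bridges link C1 and C4 in the product: the ring oxygen with the carbonyl carbon, C7 with C8, and C5 with C6.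

The comparison is of electronic energies in the gas phase; the geometries come from B3LYP-D3(BJ)/def2-SVP and stay the same at both levels; by reaction energy is meant the difference between the separate, relaxed molecules of the two sides. At M06-2X/def2-TZVP this step's reaction energy is -35.1 kcal/mol; at ωB97M-V/def2-TZVP it is -39.6 kcal/mol; the shift is -4.5 kcal/mol. Over 389 counted steps of this class, the shift has its median at -4.9 kcal/mol; -5.9 kcal/mol to -4.3 kcal/mol holds eight of ten; this step is among those counted and lies inside that span. On a further step of the class, take 4.9 kcal/mol off its reaction energy at M06-2X/def2-TZVP to estimate the one at ωB97M-V/def2-TZVP; the margin is 1.0 kcal/mol, as far as that span reaches from the median; the margin tells how well the one level can stand in for the other in this class, not how accurate either is. For this step the rule yields -35.1 kcal/mol less 4.9 kcal/mol, that is -40.0 kcal/mol; at ωB97M-V/def2-TZVP the calculation gives -39.6 kcal/mol, a gap of 0.4 kcal/mol, inside the margin.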